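`C[C@@H]1C[C@:9]2(C)[N:6]=[N:2][C@H:7]1[N:4]=[N:3]2>>C[C@@H]1C[C:9](C)=[N:6][N:2]=[CH:7]1.[N:4]#[N:3]`

`C[C@:9]12C[C@H](C(F)(F)F)[C@H:7]([N:2]=[N:6]1)[N:4]=[N:3]2>>C[C:9]1=[N:6][N:2]=[CH:7][C@@H](C(F)(F)F)C1.[N:4]#[N:3]`

The pair shown is made of two reactions of a single class: each time, from left to right as drawn, a retro-Diels-Alder loss of dinitrogen from the bridged adduct of an azine and an alkene or allene.

Both reactions have the same skeleton on the left-hand side: a single bicyclic molecule whose bridgeheads, C9 and C7, are linked by three bridges of two atoms each. N6 and N2 make up one bridge, N3 and N4 a second, and two carbons, a methylene next to C9 and a methine next to C7, the third. C9 also bears a methyl group, present in both members. The right-hand side of each reaction holds two molecules: dinitrogen and a six-membered ring. In both members the bonds C9-N3 and N4-C7 break. C9-N6 and C7-N2 rise to double bonds, N2-N6 drops to a single bond, and N3-N4 rises to a triple bond, which makes these two atoms the dinitrogen. The one changed group stands on the methine carbon: a methyl group in the methyl member, a trifluoromethyl group in the trifluoromethyl member. On the left-hand side the group stands next to C7, on a carbon whose own ring bonds stay in place, and two carbons separate it from C9. On the right-hand side it keeps that place in the ring, on the neighbour of C7, with the methylene between it and C9.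

One definition serves both members: right-hand side less left-hand side, taken between the separate, relaxed molecules of the two sides; structures are not part of the comparison: reactants and products are those of B3LYP-D3(BJ)/def2-SVP, and so are the harmonic frequencies; the level B3LYP-D3(BJ)/def2-SVP and the gas phase are common to the four reaction energies; lower means further towards the negative; at 1.0 kcal/mol or less apart, two reaction energies are too close to call; in the zero-point-corrected energy each molecule's electronic energy is raised by the zero-point energy of its harmonic vibrations.

In electronic energy the reaction energy of the methyl member is -32.2 kcal/mol and that of the trifluoromethyl member -34.1 kcal/mol; the two differ by 1.9 kcal/mol, with the trifluoromethyl member the lower.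

For the reaction energy in the zero-point-corrected energy the calculation returns -36.4 kcal/mol for the methyl member and -38.1 kcal/mol for the trifluoromethyl member; the difference comes to 1.7 kcal/mol, and the lower value belongs to the trifluoromethyl member.

Subtracting the methyl member's reaction energy from the trifluoromethyl member's gives the energy of a formal exchange: the trifluoromethyl member's reaction forwards, the methyl member's backwards.

On going from electronic energy to the zero-point-corrected energy the reaction energy of the methyl member shifts by -4.2 kcal/mol, the one of the trifluoromethyl member by -4.0 kcal/mol; the difference reads -1.9 kcal/mol in electronic energy and -1.7 kcal/mol in the zero-point-corrected energy and so changes by 0.2 kcal/mol.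

Within the class (416 counted pairs from 385 reactions), a reaction energy shifts by 4.1 kcal/mol in the median, a difference by 0.1 kcal/mol (sizes only); eight in ten differences change by 0.2 kcal/mol at most; of 191 pairs with a lower member in electronic energy, that member is still the lower in the zero-point-corrected energy in 183, the other one in none, and the call is too close in 8; this pair is one of the pairs counted for the class.

For a pair of the class that was not counted, estimate the difference in the zero-point-corrected energy by the one in electronic energy; eight times out of ten the two lie within 0.2 kcal/mol; the lower member stays the lower in 183 of 191 pairs that can be ranked; one reaction energy alone shifts by 4.1 kcal/mol in the median, at least double the 0.1 kcal/mol of a difference; the 0.2 kcal/mol reflects how the differences scatter, not how accurate the harmonic treatment is.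

This pair: a change of 0.2 kcal/mol in the difference, within the 0.2 kcal/mol that covers eight pairs in ten; the trifluoromethyl member stays the lower member, in electronic energy and in the zero-point-corrected energy.

How often such an estimate holds was counted on some computed cases of the class; for further cases it may hold less often.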